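On the left of `c1cc(-c2c[cH:5][cH:11][cH:6][c:2]2[O:4][CH2:3][CH:8]=[CH2:10])co1>>C1=C(c2ccoc2)[C:2](=[O:4])[C@H:6]([CH2:10][CH:8]=[CH2:3])[CH:11]=[CH:5]1` stands an allyl ether on a benzene ring, and on the right a six-membered ring ketone. The ether oxygen O4 sits on ring carbon C2 and carries the allyl chain through its methylene carbon C3, then C8, then the terminal methylene carbon C10. C2 has two ring neighbours. One of them bears a furan ring; the other, C6, bears only a hydrogen. On the right, C6 holds its hydrogen and also the allyl chain, now joined through C10, and the furan ring stands on the same carbon as before.

Reading the two sides against each other, C6-C10 forms and O4-C3 breaks. Other bonds change as well. C2-O4 rises to a double bond and C3-C8 rises to a double bond, while C8-C10 drops to a single bond. In the ring, C6-C2 and C6-C11 each drop to a single bond, and C11-C5 rises to a double bond. As drawn, from left to right, this step is a Claisen-type [3,3]-sigmatropic rearrangement of an allyl vinyl or allyl aryl ether, sulfide or amine.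

How high is the barrier to this change, and what is the energy gap between the two ends? And how far do those numbers differ from one level to another? The saddle point and the minima on both sides were optimised at B3LYP-D3(BJ)/def2-SVP in the gas phase. At the saddle point, six of the eight labelled atoms form a ring, lying roughly as in the boat form of cyclohexane, and a bond that changes lies outside it.

What follows is electronic energy at B3LYP-D3(BJ)/def2-SVP in the gas phase, with each barrier counted from the reactant at its lowest located minimum, wherever nothing else is named. For this step the calculation gives a 34.5 kcal/mol barrier above the reactant at its lowest located minimum, in electronic energy at B3LYP-D3(BJ)/def2-SVP in the gas phase. Between the two ends it has a reaction energy of 8.5 kcal/mol between the reactant and the product, each at its lowest located minimum, in electronic energy at B3LYP-D3(BJ)/def2-SVP in the gas phase.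

Now keep the structures and change the level by single points. Which level comes up next? Take the one whose name stands nearest the geometry's own, B3LYP/def2-SVP. Its barrier is a 38.1 kcal/mol barrier above the reactant at its lowest located minimum, in electronic energy at B3LYP/def2-SVP//B3LYP-D3(BJ)/def2-SVP in the gas phase. The two ends of the step are separated by a reaction energy of 8.3 kcal/mol between the reactant and the product, each at its lowest located minimum, in electronic energy at B3LYP/def2-SVP//B3LYP-D3(BJ)/def2-SVP in the gas phase. Set against B3LYP-D3(BJ)/def2-SVP, B3LYP/def2-SVP//B3LYP-D3(BJ)/def2-SVP raises the barrier, counted from the reactant at its lowest located minimum, by 3.6 kcal/mol; both barriers are in electronic energy in the gas phase.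

The next level keeps that functional name and has another basis set: B3LYP/6-31G(d). The saddle point here stands at a 36.4 kcal/mol barrier above the reactant at its lowest located minimum, in electronic energy at B3LYP/6-31G(d)//B3LYP-D3(BJ)/def2-SVP in the gas phase. For the two ends the calculation has a reaction energy of 7.3 kcal/mol between the reactant and the product, each at its lowest located minimum, in electronic energy at B3LYP/6-31G(d)//B3LYP-D3(BJ)/def2-SVP in the gas phase. Set against B3LYP-D3(BJ)/def2-SVP, B3LYP/6-31G(d)//B3LYP-D3(BJ)/def2-SVP raises the barrier, counted from the reactant at its lowest located minimum, by 1.9 kcal/mol; both barriers are in electronic energy in the gas phase.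

What remains is a level with the geometry's basis set and another functional, ωB97X-D/def2-SVP. The same saddle point now stands at a 43.6 kcal/mol barrier above the reactant at its lowest located minimum, in electronic energy at ωB97X-D/def2-SVP//B3LYP-D3(BJ)/def2-SVP in the gas phase. The ends of the step come out with a reaction energy of 7.8 kcal/mol between the reactant and the product, each at its lowest located minimum, in electronic energy at ωB97X-D/def2-SVP//B3LYP-D3(BJ)/def2-SVP in the gas phase. Set against B3LYP-D3(BJ)/def2-SVP, ωB97X-D/def2-SVP//B3LYP-D3(BJ)/def2-SVP raises the barrier, counted from the reactant at its lowest located minimum, by 9.1 kcal/mol; both barriers are in electronic energy in the gas phase.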